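`N#CC[C@@H:1]1[CH:4]=[CH:9][S:2]1>>N#CC/[CH:1]=[CH:4]/[CH:9]=[S:2]`

`Brc1ccc([C@@H:1]2[CH:4]=[CH:9][S:2]2)cc1>>Brc1ccc(/[CH:1]=[CH:4]/[CH:9]=[S:2])cc1`

The two reactions drawn here belong to one class: read from left to right, each is a four-electron ring opening of a 2H-thiete.

Same in both: the core. Each reactant is a four-membered ring of one sulfur and three carbons, with one double bond inside the ring. C1 is the saturated ring carbon, a stereocentre as drawn, bonded to S2, C4, one hydrogen and the varied group. C9-C4 is the ring double bond, and S2 is joined to C9.

The bond changes are also shared. S2-C1 breaks and the ring opens. As drawn, C4-C1 rises to a double bond, C9-C4 drops to a single bond and S2-C9 rises to a double bond.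

Now the one difference: the group on C1, so it stands directly on an atom of the breaking bond. The cyanomethyl member has a methylene on C1, and that methylene bears the cyano group. The 4-bromophenyl member has a benzene ring bonded to C1 through one ring carbon, with bromine on the ring carbon opposite. Neither group has a bond that changes in the drawing.

Each product is an open chain with the varied group at the C1 end and a thioaldehyde at the other end, with S2 as the terminal atom. C1 is a stereocentre in neither product.

Both levels use one set of geometries, optimised at B3LYP-D3(BJ)/def2-SVP; either member's barrier starts from the reactant at its lowest located minimum; which barrier is the lower is said only for gaps over 1.0 kcal/mol; the numbers compared are electronic energies in the gas phase.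

The cyanomethyl member's barrier stands at 22.9 kcal/mol and the 4-bromophenyl member's at 13.9 kcal/mol at B3LYP/def2-SVP; between the two lies a gap of 9.0 kcal/mol, the 4-bromophenyl member being the lower.

At B3LYP-D3(BJ)/def2-SVP the barrier is 23.2 kcal/mol for the cyanomethyl member and 14.5 kcal/mol for the 4-bromophenyl member, a gap of 8.7 kcal/mol with the 4-bromophenyl member as the lower.

The change from B3LYP/def2-SVP to B3LYP-D3(BJ)/def2-SVP moves the cyanomethyl member's barrier by +0.3 kcal/mol and the 4-bromophenyl member's by +0.6 kcal/mol; with its sign, as the 4-bromophenyl member's barrier less the cyanomethyl member's, the gap reads -9.0 kcal/mol and then -8.7 kcal/mol: a move of 0.3 kcal/mol.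

Taking the counted pairs of the class together, 54 pairs of 45 reactions, the sizes of the moves have these medians: 0.5 kcal/mol for a barrier, 0.2 kcal/mol for a gap; for eight of ten gaps the move is 0.6 kcal/mol or less; 38 of the pairs have a gap that is called at B3LYP/def2-SVP: at B3LYP-D3(BJ)/def2-SVP the order is kept in 37 of these, turned round in none and too close to call in 1; this pair is one of those counted.

As for a further pair of this class, take the gap at B3LYP/def2-SVP as the estimate of the gap at B3LYP-D3(BJ)/def2-SVP, usually to within 0.6 kcal/mol; a barrier by itself moves by 0.5 kcal/mol in the median, at least twice as far as a gap (0.2 kcal/mol); what is counted is what the change of level does to a pair's gap, not the error of either level.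

This pair's own move of the gap, 0.3 kcal/mol, lies within the 0.6 kcal/mol that covers eight cases of ten; and the order stands: the lower barrier is the 4-bromophenyl member's at B3LYP/def2-SVP and at B3LYP-D3(BJ)/def2-SVP.

How often such an estimate holds was counted on some computed cases of the class; for further cases it may hold less often.

On the same geometries the more reliable ωB97M-V/def2-TZVP gives barriers of 29.0 kcal/mol for the cyanomethyl member and 22.3 kcal/mol for the 4-bromophenyl member.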